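I start with what is drawn. Take the hydroxy member, `C=[C:9]([C:3](C)=O)/[C:1](C)=[N:2]/O`. C9 carries three things: a methylene end, the acetyl carbon C3, and the imine carbon C1. C1 bears a methyl group and is doubly bonded to N2. N2 bears the one group that varies. C3 bears its own methyl group and the carbonyl oxygen.

Now the change itself, written out as `C=[C:9]([C:3](C)=O)/[C:1](C)=[N:2]/O>>C=[C:9]=[C:1](C)[N:2](O)[C:3](C)=O`. C3-N2 forms. C3-C9 breaks. C1-C9 rises to a double bond, and with the methylene double bond already on C9 that gives an allene. C1-N2 drops to a single bond. The acetyl group has moved from carbon to nitrogen, and the product `C=[C:9]=[C:1](C)[N:2](O)[C:3](C)=O` is an amide. The reacting atoms C3, N2, C1 and C9 form a ring of four atoms at the transition state. That holds for each of the four members.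

What differs? Only the group on N2. It sits directly on the atom that takes up the acetyl carbon. After hydroxy I line up the methyl member `C=[C:9]([C:3](C)=O)/[C:1](C)=[N:2]/C`, the amino member `C=[C:9]([C:3](C)=O)/[C:1](C)=[N:2]/N` and the hydrogen member `[H]/[N:2]=[C:1](\C)[C:9](=C)[C:3](C)=O`. I group them as drawn. Two put a heteroatom with lone pairs next to N2: hydroxy and amino. One puts a carbon there, one only a hydrogen.

Before any number, the view from the structures alone. The forecaster reasoned that the barrier would depend on how willingly N2 pushes its lone pair into the carbonyl carbon. The forecaster judged that the amino group would be the strongest donor and would leave N2 the best nucleophile of the four. Methyl was expected to donate as well, though without a lone pair to push. The forecaster thought that the oxygen of the hydroxy group would pull density back, and it reasoned that this should make hydroxy slightly worse than methyl. The bare hydrogen was expected to offer no donation at all.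

I fix my convention once: unless something else is named, an energy here is an electronic energy at ωB97M-V/def2-TZVP on geometries from B3LYP-D3(BJ)/def2-SVP in the gas phase, and a barrier is counted from the minimum at the reactant end of the path. On the ranking, the blind forecast that the barriers would rise in the order the amino member, the methyl member, the hydroxy member and the hydrogen member does not hold: in rising order of the barrier in electronic energy above the minimum at the reactant end of the path at ωB97M-V/def2-TZVP//B3LYP-D3(BJ)/def2-SVP in the gas phase: the methyl member, 45.7 kcal/mol; the amino member, 51.6 kcal/mol, and the hydrogen member, 51.7 kcal/mol, about the same; the hydroxy member, 57.7 kcal/mol. Across the four, the calculation leaves a range of 12.0 kcal/mol between the lowest and the highest value of the barrier in electronic energy above the minimum at the reactant end of the path at ωB97M-V/def2-TZVP//B3LYP-D3(BJ)/def2-SVP in the gas phase in the series.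

Next I want the shape of the four-membered ring. For the hydroxy member the saddle point shows C3-N2 at 1.52 Å and C3-C9 at 1.97 Å at the transition state of the hydroxy member. For methyl I find C3-N2 at 1.55 Å and C3-C9 at 1.98 Å at the transition state of the methyl member. I also note that the transition state of the hydroxy member is late, and that the transition state of the hydrogen member is central.

Now charges, and a word on terms: by bond order is meant the Wiberg bond order in the IAO basis, by charge the IAO charge, at B3LYP-D3(BJ)/def2-SVP. N2 is the atom to look at, and the computed values run in rising order of the charge on N2 at the transition state: the hydrogen member, -0.26 e; the methyl member, -0.10 e; the amino member, -0.02 e; the hydroxy member, 0.07 e.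

Among the four members, in four of the five pairs that differ in both, the lower barrier in electronic energy above the minimum at the reactant end of the path at ωB97M-V/def2-TZVP//B3LYP-D3(BJ)/def2-SVP in the gas phase goes with the more negative charge on N2 at the transition state, in the other one with the more positive.

Now the two ends of the path. The calculation places the members in rising order of the reaction energy in electronic energy between the minima at the two ends of the path at ωB97M-V/def2-TZVP//B3LYP-D3(BJ)/def2-SVP in the gas phase: the methyl member, 5.1 kcal/mol; the hydrogen member, 6.6 kcal/mol; the amino member, 11.2 kcal/mol; the hydroxy member, 15.7 kcal/mol. Does the reaction energy go along with the barrier here?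

Among the four members, in every pair that differs in both, the lower barrier in electronic energy above the minimum at the reactant end of the path at ωB97M-V/def2-TZVP//B3LYP-D3(BJ)/def2-SVP in the gas phase goes with the lower reaction energy between the minima at the two ends of the path.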